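`CC(C)[C:4](C)=[C:9]=O.C[CH:5]=[O:6]`

What happens to the barrier of the ketene-aldehyde cycloaddition, and to its transition state, when the methyl group on the aldehyde carbon is replaced by a methoxycarbonyl group?

In both members the ketene is `C[C:4](=[C:9]=O)C(C)C`. Its terminal carbon C4 carries a methyl and an isopropyl group and is doubly bonded to C9, which holds the ketene oxygen. The aldehyde carbon C5 carries one hydrogen, is doubly bonded to O6, and bears the group that varies: methyl in `C[CH:5]=[O:6]`, methoxycarbonyl in `COC(=O)[CH:5]=[O:6]`. Two bonds form, C4-C5 and C9-O6. C4-C9 drops to a single bond, and C5-O6 drops to a single bond as well. Each product, `CC(C)[C@@:4]1(C)[C:9](=O)[O:6][C@@H:5]1C` and `COC(=O)[C@@H:5]1[O:6][C:9](=O)[C@@:4]1(C)C(C)C`, holds a four-membered ring. The one change sits on C5, an atom that gains a bond.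

The forecaster reasoned that the barrier should depend on how electrophilic C5 is. It thought that methyl would make C5 a poorer acceptor. The forecaster reasoned that the methoxycarbonyl group would make C5 much more electrophilic. It judged that the reduced donor ability of O6 would be a smaller opposing effect. The forecaster expected the methoxycarbonyl member to have the lower barrier by a clear margin.

Unless something else is named, an energy here is an electronic energy at ωB97M-V/def2-TZVP on geometries from B3LYP-D3(BJ)/def2-SVP in the gas phase, and a barrier is counted from the separated molecules. The blind forecast that the methoxycarbonyl member would have the lower barrier holds: the barrier in electronic energy above the separated molecules at ωB97M-V/def2-TZVP//B3LYP-D3(BJ)/def2-SVP in the gas phase for the methoxycarbonyl member, 21.2 kcal/mol, is lower than that for the methyl member, 26.5 kcal/mol. On the size of the gap, the blind forecast of 6.0 kcal/mol for the gap by which the methoxycarbonyl member would lie below the other, both barriers taken in electronic energy above the separated molecules at ωB97M-V/def2-TZVP//B3LYP-D3(BJ)/def2-SVP in the gas phase, came out 0.7 kcal/mol too large, which counts as a hit. With methoxycarbonyl in place of methyl on C5, the barrier in electronic energy above the separated molecules at ωB97M-V/def2-TZVP//B3LYP-D3(BJ)/def2-SVP in the gas phase of the methoxycarbonyl member lies 5.3 kcal/mol below that of the methyl member.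

Next come the two transition states, one bond at a time. The bond orders are of Wiberg's kind, in the IAO basis, at B3LYP-D3(BJ)/def2-SVP. The change stands on C5, and C5 is one end of a new bond. How does C4-C5 stand at the saddle point? C4-C5 at the transition state of the methoxycarbonyl member, 2.13 Å, is shorter than that bond at the transition state of the methyl member, 2.48 Å. In bond order, the share of its change in bond order that C4-C5 has made at the transition state of the methoxycarbonyl member, 39%, is larger than that at the transition state of the methyl member, 27%.

The other new bond joins O6, the partner of C5 in the carbonyl group, to C9. How does C9-O6 stand at the same point? C9-O6 at the transition state of the methoxycarbonyl member, 2.02 Å, is longer than that bond at the transition state of the methyl member, 1.70 Å. On the scale of bond order, the share of its change in bond order that C9-O6 has made at the transition state of the methoxycarbonyl member, 27%, is smaller than that at the transition state of the methyl member, 48%.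

How do the two bonds stand against each other within the methyl member? At the transition state of the methyl member, C4-C5 is less advanced than C9-O6. Along the whole path, the transition state is early in both members.

Where does each reaction end? The reaction energy in electronic energy between the separate, relaxed molecules of the two sides at ωB97M-V/def2-TZVP//B3LYP-D3(BJ)/def2-SVP in the gas phase for the methyl member, -35.8 kcal/mol, is higher than that for the methoxycarbonyl member, -41.4 kcal/mol.

What do the barriers look like at the level used for the geometries? The barrier in electronic energy above the separated molecules at B3LYP-D3(BJ)/def2-SVP in the gas phase for the methoxycarbonyl member, 17.2 kcal/mol, is lower than that for the methyl member, 21.5 kcal/mol.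

Which way does the C9-O6 distance at the transition state go with the barrier in this pair?

In this pair the lower barrier in electronic energy above the separated molecules at ωB97M-V/def2-TZVP//B3LYP-D3(BJ)/def2-SVP in the gas phase goes with the longer C9-O6 distance at the transition state.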